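What the forecaster could see was the structures of the two reacting molecules, the bonds that change, the level, the medium and what was asked; what it could not see was any number of the calculation. The step as drawn is `CC[C:2]#[N+:7][CH2-:3].N#CC[CH:9]=[CH2:8]>>CC[C:2]1=[N:7][CH2:3][CH2:8][C@@H:9]1CC#N`. The step drawn here, read from left to right, is a 1,3-dipolar cycloaddition of a nitrile ylide to an alkene. Partner A is `[CH2-:3][N+:7]#[C:2]CC`, which bears C2, C3 and N7, and partner B is `[CH2:8]=[CH:9]CC#N`, which bears C8 and C9.

Read from the drawing, C2 carries an ethyl group and is joined to N7, which is joined to the methylene end C3. In partner B, C8 is the terminal alkene carbon and C9 is the internal one, and C9 bears the cyanomethyl group. Two bonds form, C2-C9 and C3-C8, C2-N7 goes from a triple to a double bond, and C9-C8 drops to a single bond. The product is a five-membered cyclic imine with the ethyl group on the imine carbon and the cyanomethyl group on the saturated ring carbon next to it.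

The forecaster reasoned that partner A should have a high-lying filled orbital. It reasoned that electron flow from partner A into partner B should govern the reaction. The forecaster judged the cyanomethyl group only weakly withdrawing through its saturated carbon, and it thought partner B nearly unactivated. The forecaster concluded with a single figure for the barrier above the complex of the two partners. The forecaster thought of C2 as the carbene-like end of partner A, and it reasoned that C2 should be the more nucleophilic terminus. It expected C2-C9 to be the shorter forming bond at the transition state, and it expected C3-C8 to trail as the longer one. The forecaster expected an early transition state from so reactive a dipole and so exergonic a ring closure.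

The energies come first. What follows is free energy (harmonic, 1 M) at ωB97M-V/def2-TZVP on geometries from B3LYP-D3(BJ)/def2-SVP in the gas phase, with each barrier counted from the complex of the two partners, wherever nothing else is named. For this step the calculation gives a barrier of 12.8 kcal/mol above the complex of the two partners, in free energy (harmonic, 1 M) at ωB97M-V/def2-TZVP//B3LYP-D3(BJ)/def2-SVP in the gas phase. The blind forecast of 12.0 kcal/mol for the barrier in free energy (harmonic, 1 M) above the complex of the two partners at ωB97M-V/def2-TZVP//B3LYP-D3(BJ)/def2-SVP in the gas phase came out 0.8 kcal/mol too low, which counts as a hit. Across the whole step the calculation has a -62.1 kcal/mol reaction energy between the minima at the two ends of the path, in free energy (harmonic, 1 M) at ωB97M-V/def2-TZVP//B3LYP-D3(BJ)/def2-SVP in the gas phase.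

The geometry of the saddle point is the next question. Of the two forming bonds, the optimised structure has a C2-C9 distance of 2.44 Å at the transition state. The forecast of 2.20 Å for C2-C9 came out 0.24 Å too short. For the bond to the alkene terminus the structure shows a C3-C8 distance of 2.46 Å. The forecast of 2.55 Å for C3-C8 came out 0.09 Å too long, which counts as a hit. Set side by side, C2-C9 at the transition state, 2.44 Å, and C3-C8, 2.46 Å, are about the same. The new ring carries a C2-C9 distance of 1.53 Å at the product end of the path and a C3-C8 distance of 1.55 Å.

What it costs to bring the partners into this geometry is a matter of distortion. The electronic distortion energy of partner B at B3LYP-D3(BJ)/def2-SVP in the gas phase, 5.3 kcal/mol, is smaller than that of partner A, 10.2 kcal/mol. Set against that cost stands an electronic interaction energy of -15.2 kcal/mol between the two distorted partners at the transition state at B3LYP-D3(BJ)/def2-SVP in the gas phase.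

The orbitals offer a separate view of the pair. The frontier orbitals of partner A are the HOMO of partner A at -5.3 eV at B3LYP-D3(BJ)/def2-SVP and the LUMO of partner A at -0.1 eV at B3LYP-D3(BJ)/def2-SVP. Those of partner B are the HOMO of partner B at -7.7 eV at B3LYP-D3(BJ)/def2-SVP and the LUMO of partner B at -0.2 eV at B3LYP-D3(BJ)/def2-SVP. These pair up across the partners in two ways. The gap from the HOMO of partner B to the LUMO of partner A at B3LYP-D3(BJ)/def2-SVP, 7.6 eV, is larger than the gap from the HOMO of partner A to the LUMO of partner B at B3LYP-D3(BJ)/def2-SVP, 5.1 eV.

Charge and bond order remain. Bond orders are Wiberg bond orders in the IAO basis and charges are IAO charges, at B3LYP-D3(BJ)/def2-SVP. Partner A has given up 0.14 e of charge at the transition state, and partner B has taken up 0.14 e of charge at the transition state. At C2 the path presents a charge of -0.09 e on C2 at the reactant end of the path and a charge of 0.03 e on C2 at the transition state.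

How far the new bonds have come is the remaining question. The saddle point has a bond order of 0.23 for C2-C9 and a bond order of 0.25 for C3-C8. Bonds already present in the partners appear there too, with a bond order of 1.69 for C9-C8 and a bond order of 1.45 for C3-N7. C2-C9 stands at 24% of its change in bond order, and C3-C8 stands at 26% of its change in bond order. On average the two forming bonds stand at 25% of their change in bond order. The calculation assigns the step a synchronicity of 0.96 at the transition state. The path has a single stage. The blind forecast that the transition state would be early holds: the saddle point is early.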